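Which groups stand on the atoms that will react? The first molecule is `C[N-:6][N+:1]#[C:3]C(F)(F)F`. Three of its atoms take part: C3, which carries a trifluoromethyl group, N1 in the middle, and N6, which carries a methyl group. As drawn, N1 bears a formal plus charge and N6 a formal minus charge. The second molecule is `[CH:5]#[C:2]OC`. Its triple bond joins C2 and C5, with a methoxy group on C2 and a hydrogen on C5. So each molecule offers two unlike ends.

How can those ends meet? Two pairings exist. In each, both ends of the three-atom chain bond to the two carbons of the triple bond, so a ring of five atoms closes. On the substituted carbon at nitrogen path, C3-C5 and N6-C2 form, as written in `C[N-:6][N+:1]#[C:3]C(F)(F)F.CO[C:2]#[CH:5]>>CO[c:2]1[n:6](C)[n:1][c:3](C(F)(F)F)[cH:5]1`, and the product is `CO[c:2]1[cH:5][c:3](C(F)(F)F)[n:1][n:6]1C`. In this product C2, with its methoxy group, is bonded to N6. On the substituted carbon at carbon path, C3-C2 and N6-C5 form, as written in `C[N-:6][N+:1]#[C:3]C(F)(F)F.CO[C:2]#[CH:5]>>CO[c:2]1[c:3](C(F)(F)F)[n:1][n:6](C)[cH:5]1`, and the product is `CO[c:2]1[cH:5][n:6](C)[n:1][c:3]1C(F)(F)F`. Here C2 is bonded to C3, the carbon with the trifluoromethyl group. The same atoms react on both paths, and the pairing alone sets them apart.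

Which pairing should have the lower barrier? The forecaster reasoned that the trifluoromethyl group would pull down the empty orbital of the first molecule and leave that orbital mostly on C3. It reasoned that the methoxy group would push density onto C5 and would leave C2 the electron-poor end. The forecaster expected that the natural match would pair C3 with C5 and N6 with C2. It reasoned that the rival pairing would force the trifluoromethyl and methoxy groups into one region of the transition state. The forecaster argued that these two lines of thought would reinforce one another. The forecaster expected that the substituted carbon at nitrogen path would have the lower barrier by a clear gap.

Barriers are counted from the separated molecules; unless something else is named they are given in electronic energy, in the gas phase, at ωB97M-V/def2-TZVP//B3LYP-D3(BJ)/def2-SVP. On the order of the two barriers, the blind forecast that the substituted carbon at nitrogen path would have the lower barrier holds: the barrier in electronic energy above the separated molecules at ωB97M-V/def2-TZVP//B3LYP-D3(BJ)/def2-SVP in the gas phase on the substituted carbon at carbon path, 8.9 kcal/mol, is higher than that on the substituted carbon at nitrogen path, 7.6 kcal/mol. The blind forecast of 4.0 kcal/mol for the gap by which the substituted carbon at nitrogen path would lie below the other, both barriers taken in electronic energy above the separated molecules at ωB97M-V/def2-TZVP//B3LYP-D3(BJ)/def2-SVP in the gas phase, came out 2.7 kcal/mol too large.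

How long are the two new bonds at each transition state, and how far has each come? By bond order is meant the Wiberg bond order in the IAO basis, at B3LYP-D3(BJ)/def2-SVP. For the pairing of C3 with C5, the optimised structure has 2.44 Å for C3-C5 and 2.38 Å for N6-C2 at the transition state of the substituted carbon at nitrogen path. C3-C5 has made 14% of its change in bond order, and N6-C2 has made 13% of its change in bond order. C3-C5 and N6-C2 are about equally far along at the transition state of the substituted carbon at nitrogen path.

What does the rival pairing look like at its saddle point? The calculation has 2.28 Å for C3-C2 and 2.56 Å for N6-C5 at the transition state of the substituted carbon at carbon path. C3-C2 has made 17% of its change in bond order, and N6-C5 has made 13% of its change in bond order. At the transition state of the substituted carbon at carbon path, C3-C2 and N6-C5 are about equally far along.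

Where on the way to the products do these two structures stand? The transition state is early in both paths.

What is the gap between the two barriers? The barrier in electronic energy above the separated molecules at ωB97M-V/def2-TZVP//B3LYP-D3(BJ)/def2-SVP in the gas phase of the substituted carbon at nitrogen path lies 1.3 kcal/mol below that of the substituted carbon at carbon path. The substituted carbon at nitrogen path is favoured over the substituted carbon at carbon path, of the paths computed.

What do the calculations used for the geometries give for the same two barriers? The barrier in electronic energy above the separated molecules at B3LYP-D3(BJ)/def2-SVP in the gas phase on the substituted carbon at nitrogen path, 3.8 kcal/mol, is lower than that on the substituted carbon at carbon path, 4.9 kcal/mol.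

And what of the two products? The reaction energy in electronic energy between the separate, relaxed molecules of the two sides at ωB97M-V/def2-TZVP//B3LYP-D3(BJ)/def2-SVP in the gas phase on the substituted carbon at nitrogen path, -127.1 kcal/mol, is lower than that on the substituted carbon at carbon path, -120.8 kcal/mol.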